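`CC(=O)[C:1]#[N+:3][S-:6].C1C[C:8](=[O:7])CCO1`

Two bonds have to be made, C1-C8 and S6-O7, and none has to be broken outright: `CC(=O)[C:1]#[N+:3][S-:6].C1C[C:8](=[O:7])CCO1>>CC(=O)[C:1]1=[N:3][S:6][O:7][C:8]12CCOCC2`. On the left, C1 carries the acetyl group and is drawn with a triple bond to N3, which bears a formal positive charge. N3 holds S6, the terminal atom of the chain, which bears a formal negative charge. The second partner is a six-membered ring with one ether oxygen, and its carbonyl carbon C8 is double-bonded to O7. On the right, C1-N3 is drawn as a double bond and C8-O7 drops to a single bond. S6 is then bonded to N3 and O7, and C8 to C1, O7 and two ring carbons. The product holds a new five-membered ring, and that ring shares one carbon with the old six-membered ring. As drawn, from left to right, this step is a 1,3-dipolar cycloaddition of a nitrile sulfide to a carbonyl group. This way round is computed here as a rival to the other one; whether partners of these two kinds take it in an experiment is not said here.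

The numbers for this step need a convention. What follows is electronic energy at B3LYP-D3(BJ)/def2-SVP in the gas phase wherever nothing else is named, with each barrier counted from the complex of the two partners. By bond order is meant the Wiberg bond order in the IAO basis. The questions come one at a time, along the path from the reactant end towards the product end.

C1, N3 and S6 come from the one partner, C8 and O7 from the other. Start on the reactant side of the path with the two pairs that the new bonds join, C1 with C8 and S6 with O7: at 23% of the stretch of the path in which the bonds change the electronic energy at B3LYP-D3(BJ)/def2-SVP in the gas phase is 19.8 kcal/mol above the complex of the two partners, with C1-C8 at 2.28 Å (bond order 0.15), S6-O7 at 2.64 Å (0.08).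

The next place to look at is the saddle point of the path. Where does the transition state lie? The transition state lies at 46% of the stretch of the path in which the bonds change.

How high is it? The calculation gives a 24.2 kcal/mol barrier in electronic energy above the complex of the two partners at B3LYP-D3(BJ)/def2-SVP in the gas phase, beside a 26.5 kcal/mol barrier in electronic energy above the complex of the two partners at ωB97M-V/def2-TZVP//B3LYP-D3(BJ)/def2-SVP in the gas phase.

How far have the bond changes come at that saddle point? Judged by how far the bond changes have come at the transition state, 37% on average (under 40% early, over 60% late), the transition state is early; the per cent of the stretch says where it lies on the way, which is another measure.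

What do C1-C8 and S6-O7 look like on the product side of the saddle point? At 96% of the stretch of the path in which the bonds change the electronic energy at B3LYP-D3(BJ)/def2-SVP in the gas phase is 1.8 kcal/mol above the complex of the two partners, with C1-C8 at 1.56 Å (bond order 0.94), S6-O7 at 1.95 Å (0.77). At 96% of that stretch the path is not yet at its end: the energy there lies 11.8 kcal/mol above the minimum at the product end of the path. The step carries a -10.0 kcal/mol reaction energy in electronic energy between the minima at the two ends of the path at B3LYP-D3(BJ)/def2-SVP in the gas phase. With the geometries unchanged, a better level, ωB97M-V/def2-TZVP, gives this step a reaction energy of -24.0 kcal/mol.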